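The bonds to make and break are all in this drawing: `CC(=O)O[c:9]1nc[cH:5][n:6][n:3]1.COC(=O)C[C:4]#[CH:7]>>COC(=O)C[c:4]1[cH:5]cn[c:9](OC(C)=O)[cH:7]1.[N:6]#[N:3]`. C9-C7 and C5-C4 form, and C9-N3 and N6-C5 break. Reading it the way I read any scheme, the six-membered ring of `CC(=O)O[c:9]1nc[cH:5][n:6][n:3]1` has three ring nitrogens, with N3 and N6 side by side, and it carries the acetoxy group on C9. C9 and C5 stand across the ring from each other. The alkyne `[CH:7]#[C:4]CC(=O)OC` has a hydrogen on C7, and C4 carries a methylene group that bears the methyl ester. C7 bonds to C9 and C4 bonds to C5. N3 and N6 leave as dinitrogen, and the new six-membered ring holds one nitrogen, with the acetoxy group on C9 and the ester side chain on C4.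

The saddle point and the minima on both sides were optimised at B3LYP-D3(BJ)/def2-SVP, and each other level below is a single point on those structures. The step drawn here, read from left to right, is a Diels-Alder reaction of a triazine or pyridazine with an alkyne in which dinitrogen leaves in the same kinetic step. From the saddle point the path followed at this level leads down to the aromatic ring and dinitrogen and passes the bicyclic adduct's geometry without stopping at a minimum.

Two things stay open for anyone planning this step. How high is the saddle point above the two starting molecules? And how far does that number shift when the same structures go to another level? To fix the ground rules, the level is B3LYP-D3(BJ)/def2-SVP in the gas phase, the energies are given in electronic energy and a barrier is counted from the separated molecules, unless something else is named.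

The shifts come before any barrier, taken one name at a time. Opening the list, with B3LYP-D3(BJ)/def2-SVP as the reference, B3LYP/def2-SVP//B3LYP-D3(BJ)/def2-SVP gives a barrier, counted from the separated molecules, that is 10.7 kcal/mol higher, in electronic energy in the gas phase. Next in line, with B3LYP-D3(BJ)/def2-SVP as the reference, ωB97X-D/def2-SVP//B3LYP-D3(BJ)/def2-SVP gives a barrier, counted from the separated molecules, that is 4.1 kcal/mol higher, in electronic energy in the gas phase. With the basis set changed, with B3LYP-D3(BJ)/def2-SVP as the reference, ωB97X-D/def2-TZVP//B3LYP-D3(BJ)/def2-SVP gives a barrier, counted from the separated molecules, that is 8.4 kcal/mol higher, in electronic energy in the gas phase. One name remains, and with B3LYP-D3(BJ)/def2-SVP as the reference, ωB97M-V/def2-TZVP//B3LYP-D3(BJ)/def2-SVP gives a barrier, counted from the separated molecules, that is 4.9 kcal/mol higher, in electronic energy in the gas phase.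

Now the barriers themselves, in that same order. The calculation starts from a barrier of 17.8 kcal/mol above the separated molecules, in electronic energy at B3LYP-D3(BJ)/def2-SVP in the gas phase. For the first of the other levels it comes to a barrier of 28.5 kcal/mol above the separated molecules, in electronic energy at B3LYP/def2-SVP//B3LYP-D3(BJ)/def2-SVP in the gas phase. Next stands a barrier of 21.9 kcal/mol above the separated molecules, in electronic energy at ωB97X-D/def2-SVP//B3LYP-D3(BJ)/def2-SVP in the gas phase. Then comes a barrier of 26.2 kcal/mol above the separated molecules, in electronic energy at ωB97X-D/def2-TZVP//B3LYP-D3(BJ)/def2-SVP in the gas phase. The last of the set is a barrier of 22.7 kcal/mol above the separated molecules, in electronic energy at ωB97M-V/def2-TZVP//B3LYP-D3(BJ)/def2-SVP in the gas phase.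

The other end of the path remains: the new ring and dinitrogen against the starting molecules. The step carries a reaction energy of -101.4 kcal/mol between the separate, relaxed molecules of the two sides, in electronic energy at B3LYP-D3(BJ)/def2-SVP in the gas phase. Next to that stands a reaction energy of -97.8 kcal/mol between the separate, relaxed molecules of the two sides, in electronic energy at B3LYP/def2-SVP//B3LYP-D3(BJ)/def2-SVP in the gas phase. The third figure is a reaction energy of -102.9 kcal/mol between the separate, relaxed molecules of the two sides, in electronic energy at ωB97X-D/def2-SVP//B3LYP-D3(BJ)/def2-SVP in the gas phase. The fourth is a reaction energy of -102.2 kcal/mol between the separate, relaxed molecules of the two sides, in electronic energy at ωB97X-D/def2-TZVP//B3LYP-D3(BJ)/def2-SVP in the gas phase, and the fifth is a reaction energy of -102.6 kcal/mol between the separate, relaxed molecules of the two sides, in electronic energy at ωB97M-V/def2-TZVP//B3LYP-D3(BJ)/def2-SVP in the gas phase.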